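Start with the groups at the reacting atoms, as you can read them off the drawing: `CC(=O)[CH:7]=[N+:6]=[N-:1].C/[CH:4]=[N:2]/C>>CC(=O)[C@H:7]1[N:6]=[N:1][N:2](C)[C@H:4]1C`.

As drawn, from left to right, this step is a 1,3-dipolar cycloaddition of a diazo compound to an imine.

What do you find on the diazo compound `CC(=O)[CH:7]=[N+:6]=[N-:1]`? C7 bears an acetyl group and one hydrogen, and a double bond joins it to N6. N6 carries the formal plus charge, and the terminal N1 carries the formal minus charge. And the imine `C/[CH:4]=[N:2]/C`? It has no formal charges, and its double bond C4-N2 has a methyl group at each end, drawn trans to each other. On the right you have one molecule, `CC(=O)[C@H:7]1[N:6]=[N:1][N:2](C)[C@H:4]1C`, with a ring of five atoms: C7, N6, N1, N2 and C4. Which bonds are new on this side? Two bonds form. C7-C4 joins the carbon of the diazo compound to the carbon of the imine, and N1-N2 joins the terminal nitrogen of the diazo compound to the nitrogen of the imine. Which bonds are gone as double bonds? C7-N6 drops to a single bond, and C4-N2 drops to a single bond. What has become of the formal charges on N6 and N1? The product is drawn with none. C7 and C4 are now stereocentres, each drawn with a defined configuration.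

Both reaction energies are differences between the separate, relaxed molecules of the two sides, product side less reactant side; the geometries, the harmonic frequencies and the energies all come from one level, B3LYP-D3(BJ)/def2-SVP in the gas phase; the class is one in which two molecules become one. This step's reaction energy is -17.9 kcal/mol in electronic energy and -13.0 kcal/mol with zero-point energy: a correction of +4.9 kcal/mol. Every vibration keeps some energy even at absolute zero, its zero-point energy; where two molecules join, part of their translation and rotation turns into new vibrations, which add to the product side's zero-point energy. Class aside, over 22,029 computed steps in which two molecules become one, none larger than 28 non-hydrogen atoms, the corrections have their median at +4.5 kcal/mol; +3.4 kcal/mol to +5.6 kcal/mol holds four in five; where no class is known, add 4.5 kcal/mol to the electronic reaction energy and keep a margin of 1.1 kcal/mol. That count is mostly of cycloadditions, though, and a whole class of any kind can lie outside its margin. +4.9 kcal/mol is the median correction of 68 counted steps of this one class; four in five of them lie from +4.3 kcal/mol to +5.5 kcal/mol; this step lies inside that range. The finer rule puts the reaction energy with zero-point energy of a further step of the class at its electronic reaction energy plus 4.9 kcal/mol, margin 0.6 kcal/mol (how far that range reaches from its median); such a margin covers the correction alone and says nothing of how accurate either reaction energy is. On this step, by the count of molecules alone, -17.9 kcal/mol plus 4.5 kcal/mol gives -13.4 kcal/mol, 0.4 kcal/mol from the computed -13.0 kcal/mol: inside the count's margin of 1.1 kcal/mol. With the class's median, -17.9 kcal/mol plus 4.9 kcal/mol, the estimate for this step, -13.0 kcal/mol, meets the computed value to the tenth; here the class's rule comes nearer.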